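`CC(C)(C)[CH2:2][C:5](=O)[CH:6]=[N+:1]=[N-:9]>>CC(C)(C)[CH2:2][CH:6]=[C:5]=O.[N:1]#[N:9]`

`Cl[CH2:2][C:5]([CH:6]=[N+:1]=[N-:9])=[O:8]>>[N:9]#[N:1].Cl[CH2:2][CH:6]=[C:5]=[O:8]`

The two reactions shown share their class: either one, taken from left to right as drawn, is a Wolff rearrangement.

The left-hand side of the tert-butyl member and of the chloro member alike is a single diazo ketone: the carbonyl carbon C5 stands between the methylene carbon C2 and the diazo carbon C6, and C6 carries the nitrogen pair N1 and N9. The right-hand side of each is two molecules, a ketene and dinitrogen. In the ketene, C6 stands between C2 and C5; N1 and N9 make up the dinitrogen. The right-hand side has one bond that the left-hand side lacks, the new bond C2-C6. C2-C5 is lost, and C6-N1 is lost. C5-C6 rises to a double bond, and N1-N9 rises to a triple bond. The one group changed is the substituent on C2: a tert-butyl group in the tert-butyl member, a chlorine atom in the chloro member. On both sides it sits directly on C2, an atom whose bonds change. On the left-hand side C2 joins it to C5; on the right-hand side C2 joins it to C6.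

For both members the reaction energy is taken between the separate, relaxed molecules of the two sides, right-hand side less left-hand side; the four reaction energies are electronic energies, computed at B3LYP-D3(BJ)/def2-SVP; the four numbers rest on the structures optimised in the gas phase; lower means further towards the negative; at 1.0 kcal/mol or less apart, two reaction energies are too close to call.

The tert-butyl member has a reaction energy of -22.1 kcal/mol in the gas phase, the chloro member one of -22.8 kcal/mol; neither is named as the lower, since 0.7 kcal/mol is too close to call.

The reaction energies in a conductor-like polarizable continuum model of toluene are -20.6 kcal/mol (the tert-butyl member) and -22.2 kcal/mol (the chloro member); the two differ by 1.6 kcal/mol, with the chloro member the lower.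

Run the chloro member's reaction forwards and the tert-butyl member's backwards, on paper: the energy of that exchange is the chloro member's reaction energy less the tert-butyl member's.

From the gas phase to the conductor-like model of toluene, +1.5 kcal/mol is the shift of the tert-butyl member's reaction energy and +0.6 kcal/mol that of the chloro member's; the difference was -0.7 kcal/mol and becomes -1.6 kcal/mol: a change of 0.9 kcal/mol.

Within the class (135 counted pairs from 108 reactions), this change of medium shifts a reaction energy by 1.4 kcal/mol and the difference within a pair by 0.3 kcal/mol, median sizes; in eight pairs out of ten the difference changes by at most 0.6 kcal/mol; a lower member is named in the gas phase in 63 pairs; in the conductor-like model of toluene that member stays lower in 58, gives way in none, and the call is too close in 5; this pair is one of the pairs counted for the class.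

For a pair of the class that was not counted, carry the difference in the gas phase over unchanged; eight times out of ten the difference in the conductor-like model of toluene lies within 0.6 kcal/mol of that; the lower member stays the lower in 58 of 63 pairs that can be ranked; for a single reaction energy the median shift is 1.4 kcal/mol: at least twice a difference's 0.3 kcal/mol; the accuracy of the continuum model is not what these counts test.

In this pair the difference changes by 0.9 kcal/mol, outside the rule's 0.6 kcal/mol; in the gas phase no lower member can be named, while in the conductor-like model of toluene the chloro member lies lower.

How often such an estimate holds was counted on some computed cases of the class; for further cases it may hold less often.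

B3LYP-D3(BJ)/def2-SVP puts the gas-phase reaction energies too high: on the same geometries ωB97M-V/def2-TZVP gives -33.5 kcal/mol for the tert-butyl member and -34.3 kcal/mol for the chloro member.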